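Look at the drawing, `N[c:9]1o[cH:2][c:7](N)[c:5]1O>>N[C:9]12O[CH:2]1[C:7](N)=[C:5]2O`, and read off the groups: C9 carries an amino group and the ring oxygen, C2 carries a hydrogen and that same oxygen, C7 carries an amino group and C5 a hydroxyl group. What changes in this step is this: a carbon-carbon bond forms, an aromatic carbon-carbon bond becomes a double bond, two aromatic carbon-carbon bonds become single bonds and two aromatic carbon-oxygen bonds become single bonds; the class of this step holds steps that start from one molecule, taken from a public data set and computed anew, that share one pattern of such changes with it. Of a structure only the changing bonds, and which of them have an atom in common, decide on membership; 10 non-hydrogen atoms is the largest member's size. What is the reactant? It is a furan, a five-membered ring of one oxygen and four carbons, and C5 stands between the two carbons that bear the amino groups. Which atoms meet? C9 and C2, the two carbons that flank the ring oxygen and share no bond in the reactant: C9-C2 is the new bond. In the same step, C9-C5 drops to a single bond, C5-C7 rises to a double bond and C7-C2 drops to a single bond. What do you have in the product? A three-membered ring of C9, C2 and the oxygen, fused along the new bond to a four-membered ring of carbons. C9 is now a saturated carbon bearing the amino group and the oxygen, C2 a saturated carbon bearing the hydrogen and the oxygen, and the double bond joins C5, with its hydroxyl group, to C7, with its amino group. Geometries from B3LYP-D3(BJ)/def2-SVP; on them electronic energies in the gas phase, barriers from the minimum at the reactant end of the path. This step's barrier is 75.6 kcal/mol at B3LYP-D3(BJ)/def2-SVP and 73.9 kcal/mol at ωB97M-V/def2-TZVP: it moves by -1.7 kcal/mol. That move has a median of -2.3 kcal/mol in its class (61 steps computed alike) and runs from -3.2 kcal/mol to -1.2 kcal/mol in eight of ten: this step lies inside that span. Take the barrier at B3LYP-D3(BJ)/def2-SVP of a next step computed alike and add the median of its class; the barrier at ωB97M-V/def2-TZVP should lie within 1.1 kcal/mol of that: eight of ten or more of the counted steps lay inside. Taken as it is, this step's barrier at B3LYP-D3(BJ)/def2-SVP misses the one at ωB97M-V/def2-TZVP by 1.7 kcal/mol; with the median added it reads 73.3 kcal/mol and misses by 0.6 kcal/mol: within the allowance. This step is one of the 61 steps counted.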